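A four-membered ring at the transition state: that was what the forecaster pictured on seeing `N[O:3][CH2:6][NH:7][CH:5]=O` fall apart into `[NH:7]=[CH2:6]` and `N[O:3][CH:5]=O`. The drawn structures show what has to happen. The formyl carbon C5 sits on nitrogen N7 in the starting material and on oxygen O3 in the product. The methylene carbon C6, which links O3 and N7 at the start, leaves with N7 as the small imine. The reacting atoms are O3, C6, N7 and C5.

The forecaster reasoned that a transfer through so small a ring should be costly, since the partly made and partly broken bonds would overlap poorly. It thought the lone pairs that could help would be badly aligned. The forecaster argued that N7 would give up its conjugation with the carbonyl group on the way to the imine, and that this would be a real cost. It reasoned that O3 could push into C5 to some extent, and that the carbonyl oxygen could take up some negative charge. The forecaster concluded that the barrier should be high, with little to offset the cost.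

On geometry, the forecaster expected C6-O3 to be the more stretched of the two cleaving bonds, since it thought this bond would get the least electronic help. It expected N7-C5 to stay shorter, since that bond would still be partly conjugated. Both bonds should be stretched yet kept from full rupture by the small ring, the forecaster thought. It guessed that the transition state would be central.

Now to the optimised saddle point, starting with the bond between the methylene carbon and the oxygen. This bond starts with C6-O3 measuring 1.41 Å at the reactant end of the path, and the saddle point has C6-O3 measuring 2.25 Å at the transition state. The forecast of 2.00 Å for C6-O3 was 0.25 Å too short. The amide bond comes next. The reactant has N7-C5 measuring 1.37 Å at the reactant end of the path, and the computed structure shows N7-C5 measuring 1.49 Å at the transition state. For this distance, the forecast of 1.85 Å for N7-C5 was 0.36 Å too long. The new link from the formyl carbon to oxygen is seen as C5-O3 measuring 1.91 Å, against C5-O3 measuring 1.35 Å at the product end of the path.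

Lengths are one way to look at it, bond orders another. A word on definitions: charges are IAO charges and bond orders are Wiberg bond orders in the IAO basis, at B3LYP-D3(BJ)/def2-SVP. In these terms C6-O3 has covered 70% of the way to its product bond order at the transition state, while N7-C5 has covered 28% of the way to its product bond order. For the bond being made, C5-O3 has covered 35% of the way to its product bond order. The link that stays with the imine has a C6-N7 bond order of 1.55. Side by side, the bond order of C6-O3 at the transition state, 0.29, is smaller than that of N7-C5, 0.87. On the sequence, along the path N7-C5 lags behind C6-O3, and along the path C5-O3 lags behind C6-O3. The motion over the top belongs to a single imaginary frequency of 251i cm-1; in it C6-O3 makes up 57% of the stretching of the three forming and breaking bonds in the imaginary mode, and N7-C5 makes up 3% of the stretching of the three forming and breaking bonds in the imaginary mode. Over the whole set, the three forming and breaking bonds have made 44% of their change in bond order on average at the transition state. As to where the saddle point lies, the blind forecast that the transition state would be central holds: this is a central transition state.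

That leaves the energies. The convention is this: energies are given in electronic energy at ωB97M-V/def2-TZVP//B3LYP-D3(BJ)/def2-SVP in the gas phase, unless something else is named, and a barrier is counted from the minimum at the reactant end of the path. From end to end the calculation finds a 19.5 kcal/mol reaction energy in electronic energy between the minima at the two ends of the path at ωB97M-V/def2-TZVP//B3LYP-D3(BJ)/def2-SVP in the gas phase. For the climb there are three methods to look at. The geometry method itself yields a barrier of 59.2 kcal/mol in electronic energy above the minimum at the reactant end of the path at B3LYP-D3(BJ)/def2-SVP in the gas phase. A second functional returns a barrier of 67.7 kcal/mol in electronic energy above the minimum at the reactant end of the path at M06-2X/def2-TZVP//B3LYP-D3(BJ)/def2-SVP in the gas phase. The third comes out with a barrier of 65.5 kcal/mol in electronic energy above the minimum at the reactant end of the path at ωB97M-V/def2-TZVP//B3LYP-D3(BJ)/def2-SVP in the gas phase. The blind forecast of 48.0 kcal/mol for the barrier in electronic energy above the minimum at the reactant end of the path at ωB97M-V/def2-TZVP//B3LYP-D3(BJ)/def2-SVP in the gas phase was 17.5 kcal/mol too low.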